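Let us start with `CC(C)(C)O/[CH:3]=[CH:1]/[O:5][CH2:9][CH:8]=[CH2:7]` as it stands on the board. C3 carries the tert-butoxy group and is double-bonded to C1. C1 carries O5, and O5 is tied to the methylene C9 of an allyl group whose other end is the terminal methylene C7, with C8 between them. The product we write is `CC(C)(C)O[C@H:3]([CH2:7][CH:8]=[CH2:9])[CH:1]=[O:5]`. Reading one drawing against the other, C3-C7 forms and O5-C9 breaks. C1-O5 rises to a double bond, and so we end with an aldehyde. C9-C8 rises to a double bond, C3-C1 drops to a single bond, and C8-C7 drops to a single bond. C3 ends up with four different neighbours, the tert-butoxy oxygen among them.

At the saddle point the reacting atoms form a ring of six atoms, and the optimised structure is a chair. That saddle point and the minima on both sides of it come from B3LYP-D3(BJ)/def2-SVP; the other levels we have are single points on those geometries.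

What do we want to know? How high is the barrier, and how does the number differ when we change the level? Before any number goes on the board, a word on bookkeeping: energies are given in electronic energy at B3LYP-D3(BJ)/def2-SVP in the gas phase, unless something else is named, and a barrier is counted from the reactant at its lowest located minimum.

We take the shifts before the barriers. The dispersion term comes up as the opening item, and at B3LYP-D3(BJ)/def2-SVP, in electronic energy, the D3(BJ) dispersion term lowers the barrier, counted from the reactant at its lowest located minimum, by 3.4 kcal/mol. Then we go over to the other functional with its own basis set, where set against B3LYP-D3(BJ)/def2-SVP, M06-2X/6-31G(d)//B3LYP-D3(BJ)/def2-SVP raises the barrier, counted from the reactant at its lowest located minimum, by 6.6 kcal/mol, both in electronic energy in the gas phase.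

Now we write the barriers themselves side by side: the barrier in electronic energy above the reactant at its lowest located minimum in the gas phase, always with the saddle point and the minima on both sides as optimised at B3LYP-D3(BJ)/def2-SVP, comes to 22.9 kcal/mol at B3LYP-D3(BJ)/def2-SVP, 26.4 kcal/mol at B3LYP/def2-SVP and 29.5 kcal/mol at M06-2X/6-31G(d).

That leaves the two sides of the arrow, and we ask how the aldehyde stands against the starting ether. At the geometry's own level we find a reaction energy in electronic energy between the separate, relaxed molecules of the two sides at B3LYP-D3(BJ)/def2-SVP in the gas phase that comes to -17.9 kcal/mol. With the dispersion term left out we have a reaction energy in electronic energy between the separate, relaxed molecules of the two sides at B3LYP/def2-SVP//B3LYP-D3(BJ)/def2-SVP in the gas phase that comes to -15.5 kcal/mol. The remaining single points yield a reaction energy in electronic energy between the separate, relaxed molecules of the two sides at M06-2X/6-31G(d)//B3LYP-D3(BJ)/def2-SVP in the gas phase that comes to -18.3 kcal/mol.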